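`CC(C)(C)[c:5]1[n:2][n:3][cH:11][n:8][n:10]1.C[C:6]#[CH:4]`

A tert-butyl group sits on C5 and a hydrogen on C11 of the six-membered ring, which holds four nitrogen atoms; a methyl group sits on C6 and a hydrogen on C4 of the alkyne: `CC(C)(C)[c:5]1[n:2][n:3][cH:11][n:8][n:10]1.C[C:6]#[CH:4]>>CC(C)(C)[C@:5]12[N:2]=[N:3][C@H:11]([N:8]=[N:10]1)[C:6](C)=[CH:4]2`. The step drawn here, read from left to right, is a Diels-Alder reaction of an azine with an alkyne. In the ring, N2 and N3 link C5 to C11 along one side, and N10 and N8 link them along the other. The alkyne adds across these two ring carbons. C5-C4 forms, joining the hydrogen-bearing alkyne end to the ring carbon with the tert-butyl group, and C11-C6 forms, joining the methyl-bearing alkyne end to the ring carbon with the hydrogen. In the same step C4-C6 drops to a double bond. C5-N2, C5-N10, N3-C11 and N8-C11 each drop to a single bond, while N2-N3 and N10-N8 each rise to a double bond. The new skeleton is bicyclic, with C5 and C11 as bridgeheads joined by three two-atom bridges. C5 bears the tert-butyl group, N2, N10 and C4; C11 bears its hydrogen, N3, N8 and C6. B3LYP-D3(BJ)/def2-SVP, gas phase, for energies, geometries and harmonic frequencies alike; in this class two molecules meet at the saddle point, and both barriers count from the separated molecules. The energy that vibrations keep at absolute zero, the zero-point energy, differs between starting point and saddle point: that difference is added to the electronic barrier. This step shows 14.1 kcal/mol as electronic barrier and 15.3 kcal/mol with zero-point energy, hence a correction of +1.2 kcal/mol. The median of the corrections over 182 counted steps of this class is +1.1 kcal/mol; between +0.8 kcal/mol and +1.5 kcal/mol lie four of five; the step told here lies inside that range. Expect a further step's barrier with zero-point energy to be its electronic barrier plus 1.1 kcal/mol, with a margin of 0.4 kcal/mol, as in at least four of five counted steps of the class. On this step the rule predicts 15.2 kcal/mol, the calculation finds 15.3 kcal/mol, 0.1 kcal/mol away, inside the margin.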